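In the reaction `CCC[C:2]1=[CH:11][CH2:9][C:5](C)=[CH:3][CH2:7]1>>CCC[c:2]1[cH:11][cH:9][c:5](C)[cH:3][cH:7]1.[H][H]`, the propyl group sits on C2 and the methyl group on C5, and these two carbons are bonded to the ring methylene carbons C7 and C9 respectively. The step drawn here, read from left to right, is a loss of dihydrogen from a cyclohexa-1,4-diene to an arene. The reactant ring has six members and two double bonds, one between C2 and C11 and one between C3 and C5. The bonds H9-C9 and C7-H7 break, and H9-H7 forms.

The forecaster reasoned that the propyl and methyl groups would be too remote and too mild to shift the barrier appreciably. It reasoned that the hydrogens on C7 and C9 would already be weak, because both carbons were doubly allylic. The forecaster argued that the aromatic ring arriving at the saddle point would keep the barrier beneath the cost of breaking two ordinary bonds from carbon to hydrogen. The forecaster thought that forcing two hydrogens together over the ring would still be costly. The forecaster reasoned that two bonds from carbon to hydrogen and one pi bond would be exchanged for the strong bond of dihydrogen and an aromatic ring, but it was mistaken about the pi bond, which is gained, not lost. It expected aromatization to win only modestly once dihydrogen had formed, so the step should be mildly downhill.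

Barriers are counted from the reactant at its lowest located minimum; unless something else is named they are given in electronic energy, in the gas phase, at ωB97M-V/def2-TZVP//B3LYP-D3(BJ)/def2-SVP. The calculation places the saddle point at a barrier in electronic energy above the reactant at its lowest located minimum at ωB97M-V/def2-TZVP//B3LYP-D3(BJ)/def2-SVP in the gas phase that comes to 50.4 kcal/mol. On the height of this climb, the blind forecast of 44.0 kcal/mol for the barrier in electronic energy above the reactant at its lowest located minimum at ωB97M-V/def2-TZVP//B3LYP-D3(BJ)/def2-SVP in the gas phase lies 6.4 kcal/mol under the calculated value. Another starting point supplies a barrier in electronic energy above the minimum at the reactant end of the path at ωB97M-V/def2-TZVP//B3LYP-D3(BJ)/def2-SVP in the gas phase that comes to 50.3 kcal/mol.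

The choice of level comes next. Keeping the structures of the saddle point and of the minima on both sides as B3LYP-D3(BJ)/def2-SVP gave them, the barrier in electronic energy above the reactant at its lowest located minimum in the gas phase is 46.5 kcal/mol at B3LYP-D3(BJ)/def2-SVP, 51.5 kcal/mol at B3LYP/6-31G(d), 52.5 kcal/mol at M06-2X/6-31G(d), 46.6 kcal/mol at PBE0-D3(BJ)/def2-TZVP and 50.4 kcal/mol at ωB97M-V/def2-TZVP. Level by level, set against B3LYP-D3(BJ)/def2-SVP, B3LYP/6-31G(d)//B3LYP-D3(BJ)/def2-SVP raises the barrier, counted from the reactant at its lowest located minimum, by 5.0 kcal/mol, both in electronic energy in the gas phase. Next, set against B3LYP-D3(BJ)/def2-SVP, M06-2X/6-31G(d)//B3LYP-D3(BJ)/def2-SVP raises the barrier, counted from the reactant at its lowest located minimum, by 6.0 kcal/mol, both in electronic energy in the gas phase. Finally, set against B3LYP-D3(BJ)/def2-SVP, PBE0-D3(BJ)/def2-TZVP//B3LYP-D3(BJ)/def2-SVP moves the barrier, counted from the reactant at its lowest located minimum, by 0.1 kcal/mol, which counts as about the same, both in electronic energy in the gas phase.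

The step carries a reaction energy in electronic energy between the minima at the two ends of the path at ωB97M-V/def2-TZVP//B3LYP-D3(BJ)/def2-SVP in the gas phase that comes to 1.4 kcal/mol. The same path shows a reaction energy in electronic energy between the minima at the two ends of the path at B3LYP-D3(BJ)/def2-SVP in the gas phase that comes to -1.2 kcal/mol. The calculation also yields a reaction energy in electronic energy between the separate, relaxed molecules of the two sides at ωB97M-V/def2-TZVP//B3LYP-D3(BJ)/def2-SVP in the gas phase that comes to 2.8 kcal/mol. The blind forecast of -8.0 kcal/mol for the reaction energy in electronic energy between the separate, relaxed molecules of the two sides at ωB97M-V/def2-TZVP//B3LYP-D3(BJ)/def2-SVP in the gas phase lies 10.8 kcal/mol under the calculated value.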